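The ring of reacting atoms at the saddle point of `[CH2:3]=[CH:7][CH:5]=[O:9].C1C[CH:6]=[CH:2]1>>C1C[C@H:6]2[O:9][CH:5]=[CH:7][CH2:3][C@@H:2]12` has six members: C3, C7, C5, O9, C6 and C2. As drawn, from left to right, this step is a hetero-Diels-Alder reaction of a heterodiene with an alkene. The heterodiene `[CH2:3]=[CH:7][CH:5]=[O:9]` is propenal: C3 is its terminal methylene carbon, C7 and C5 each carry one hydrogen, and O9 is the aldehyde oxygen on C5. The alkene `[CH:6]1=[CH:2]CC1` is cyclobutene, whose C2 and C6 each carry one hydrogen and one ring methylene group. Two bonds form, C3-C2 and O9-C6. C2-C6 drops to a single bond, as do C3-C7 and C5-O9, and C7-C5 rises to a double bond. The product `[CH:7]1=[CH:5][O:9][C@@H:6]2CC[C@@H:2]2[CH2:3]1` holds a new six-membered ring of one oxygen and five carbons, which shares C2-C6 with the four-membered ring; O9 stands between C5 and C6. Both barriers count from the separated molecules, at B3LYP-D3(BJ)/def2-SVP in the gas phase, with geometries and harmonic frequencies of that level; in this class two molecules meet at the saddle point. The energy that vibrations keep at absolute zero, the zero-point energy, differs between starting point and saddle point: that difference is added to the electronic barrier. In electronic energy the barrier is 13.9 kcal/mol, with zero-point energy 15.9 kcal/mol: this step's correction comes to +2.0 kcal/mol. Over 153 counted steps of the class: a median correction of +1.7 kcal/mol, +1.4 kcal/mol to +2.0 kcal/mol for four in five; this step's correction lies at the upper end of that range. A margin of 0.3 kcal/mol around the electronic barrier plus 1.7 kcal/mol took in at least four in five of these steps: keep it for a further step. The rule's answer for this step is 15.6 kcal/mol, the calculated barrier 15.9 kcal/mol; they part by 0.3 kcal/mol: inside the margin.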